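`C[c:1]1[n:6][n:2][cH:9][n:8][n:7]1.NC(=O)[CH:4]=[CH2:11]>>C[C@@:1]12[N:6]=[N:2][C@@H:9]([N:8]=[N:7]1)[CH2:11][C@H:4]2C(N)=O`

`C[c:1]1[n:6][n:2][cH:9][n:8][n:7]1.COC(=O)[CH:4]=[CH2:11]>>COC(=O)[C@@H:4]1[C@:1]2(C)[N:6]=[N:2][C@@H:9]([N:8]=[N:7]2)[CH2:11]1`

The pair shown is made of two reactions of a single class: each time, from left to right as drawn, a Diels-Alder reaction of an azine with an alkene or allene.

The left-hand side of the carbamoyl member and of the methoxycarbonyl member holds the same six-membered ring. In this ring C1 carries a methyl group and stands opposite C9, which carries a hydrogen; N6 and N2 link them on one path, N7 and N8 on the other. Beside the ring stands an alkene with the double bond C4-C11, of which C11 is the methylene end. The right-hand side of each reaction is a single bicyclic molecule with C1 and C9 as bridgeheads, linked by three two-atom bridges: N6-N2, N7-N8 and C4-C11. Two bonds form, C1-C4 and C9-C11, and no link between two atoms is gone. C4-C11 drops to a single bond. C1-N6, C1-N7, N2-C9 and N8-C9 each drops to a single bond, and N6-N2 and N7-N8 each rises to a double bond. The one group that is changed is a carbamoyl group in the carbamoyl member and a methoxycarbonyl group in the methoxycarbonyl member. On the left-hand side it sits on C4, an atom whose bonds change. On the right-hand side it sits on the same atom, now a ring carbon bonded to C1 and C11.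

Neither the kind of energy nor the medium changes: each number is an electronic reaction energy in the gas phase; one definition serves both members: right-hand side less left-hand side, taken between the separate, relaxed molecules of the two sides; lower means more negative or less positive, and a lower member is named only where the two differ by more than 1.0 kcal/mol; at neither level is a structure relaxed again: reactants and products stand as optimised at B3LYP-D3(BJ)/def2-SVP. For the reaction energy at B3LYP-D3(BJ)/def2-SVP the calculation returns -22.9 kcal/mol for the carbamoyl member and -21.0 kcal/mol for the methoxycarbonyl member, so that the carbamoyl member lies 1.9 kcal/mol lower. The carbamoyl member's reaction energy at ωB97M-V/def2-TZVP amounts to -25.2 kcal/mol, the methoxycarbonyl member's to -23.9 kcal/mol; the carbamoyl member's reaction energy is the lower of the two, by 1.3 kcal/mol. The difference, the methoxycarbonyl member's reaction energy less the carbamoyl member's, is what a formal exchange would cost or give: the methoxycarbonyl member's reaction forwards together with the carbamoyl member's backwards. The shifts from B3LYP-D3(BJ)/def2-SVP to ωB97M-V/def2-TZVP are -2.3 kcal/mol (the carbamoyl member) and -2.9 kcal/mol (the methoxycarbonyl member); that takes the difference from +1.9 kcal/mol to +1.3 kcal/mol: a change of 0.6 kcal/mol. For this class the count runs over 319 pairs, which draw on 277 reactions: signs aside, the median is 3.7 kcal/mol for a reaction energy's shift and 0.6 kcal/mol for a difference's change, and 1.2 kcal/mol bounds the change in eight pairs out of ten; a lower member can be named at B3LYP-D3(BJ)/def2-SVP in 233 pairs: at ωB97M-V/def2-TZVP the same member is lower in 198, the other in 1, and the call is too close in 34; this pair is one of the pairs counted for the class. For one more pair from the class, the difference at B3LYP-D3(BJ)/def2-SVP is kept as the estimate at ωB97M-V/def2-TZVP, with 1.2 kcal/mol either way covering eight cases out of ten; in 198 of the 233 ranked pairs the lower member stays the same; for a single reaction energy the median shift is 3.7 kcal/mol: at least twice a difference's 0.6 kcal/mol; what is measured is the change of level, not the error of either level. This pair's own difference changes by 0.6 kcal/mol between the two settings, within the rule's 1.2 kcal/mol; the carbamoyl member stays the lower member, at B3LYP-D3(BJ)/def2-SVP and at ωB97M-V/def2-TZVP.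

How often such an estimate holds was counted on some computed cases of the class; for further cases it may hold less often.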